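Bonds to settle in `[CH2:7]=[O+:6][O-:2].CO/[CH:8]=[CH:1]/C=O>>CO[C@H:8]1[CH2:7][O:6][O:2][C@@H:1]1C=O`: C7-C8 forms, O2-C1 forms, C7-O6 drops to a single bond and C8-C1 drops to a single bond.

As drawn, from left to right, this step is a 1,3-dipolar cycloaddition of a carbonyl oxide to an alkene.

Note to self on the left side: the carbonyl oxide is a chain of three heavy atoms, with C7 as the methylene end, O6 as the middle atom with a formal plus charge, and O2 as the terminal oxygen with a formal minus charge. C7 carries two hydrogens and no other group. The alkene partner has one hydrogen on each of its two double-bond carbons. The methoxy group stands on C8 and the formyl group on C1, drawn trans across the double bond. The right side is one neutral molecule, a five-membered ring with two neighbouring oxygens in it. C8 and C1 are drawn as stereocentres in the product, and the formal charges on O6 and O2 are gone.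

Energies, geometries and harmonic frequencies alike come from B3LYP-D3(BJ)/def2-SVP, gas phase; in this class two molecules become one; a reaction energy here is the product side's energy less the reactant side's, taken between the separate, relaxed molecules of the two sides. The electronic reaction energy of this step, -55.3 kcal/mol, becomes -51.4 kcal/mol with zero-point energy: the correction amounts to +3.9 kcal/mol. The correction is a change in zero-point energy, the energy that every vibration keeps even at absolute zero: where two molecules join, part of their translation and rotation turns into new vibrations, which add to the product side's zero-point energy. Leaving the class aside and counting all 22,029 computed steps in which two molecules become one, none larger than 28 non-hydrogen atoms, the corrections centre on a median of +4.5 kcal/mol, with four in five between +3.4 kcal/mol and +5.6 kcal/mol; where no class is known, add 4.5 kcal/mol to the electronic reaction energy and keep a margin of 1.1 kcal/mol. That margin comes from the classes counted, most of them cycloadditions, and holds less often outside them. Narrowed to this class (241 counted steps) the median correction is +5.1 kcal/mol and four in five fall between +4.5 kcal/mol and +5.5 kcal/mol; this step's own correction lies under that range. The finer rule puts the reaction energy with zero-point energy of a further step of the class at its electronic reaction energy plus 5.1 kcal/mol, margin 0.6 kcal/mol, as far as that range reaches from the median; it is the correction's spread that the margin measures: how accurate the reaction energy is at this level is another matter. On this step, by the count of molecules alone, -55.3 kcal/mol plus 4.5 kcal/mol gives -50.8 kcal/mol, 0.6 kcal/mol from the computed -51.4 kcal/mol: inside the count's margin of 1.1 kcal/mol. The class's rule on this step: -55.3 kcal/mol plus 5.1 kcal/mol gives -50.2 kcal/mol, 1.2 kcal/mol from the computed -51.4 kcal/mol, outside the class's margin of 0.6 kcal/mol; on this step the rule by the count of molecules is the closer of the two.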